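Student: Can you take me through `Cl[C:8]#[N+:6][O-:2].C/[N:7]=[CH:9]/CCC#N>>C[N:7]1[C:8](Cl)=[N:6][O:2][C@@H:9]1CCC#N`, bond by bond?

Tutor: Start with the bonds. C8-N7 and O2-C9 have to form. N7-C9 drops to a single bond, and C8-N6, drawn triple on the left, is drawn double on the right. The product as drawn holds a five-membered ring. Now look at what sits on the reacting atoms. C8 carries a chlorine, N7 a methyl group, and C9 a hydrogen and a chain of two methylene units ending in the cyano group. On the left, O2 bears a formal negative charge and N6 a formal positive charge; on the right, both are gone.

As drawn, from left to right, this step is a 1,3-dipolar cycloaddition of a nitrile oxide to an imine. Partner A is `[O-:2][N+:6]#[C:8]Cl`, which bears O2, N6 and C8, and partner B is `C/[N:7]=[CH:9]/CCC#N`, which bears N7 and C9.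

So what is open? How long are C8-N7 and O2-C9 at the saddle point, and how much of their change has happened there? Which partner hands over electrons? What does bending each partner cost, how high is the barrier, and where does the step end?

Take the geometry. In the optimised transition state the reacting atoms form a ring of five atoms, with 2.06 Å for C8-N7 and 2.67 Å for O2-C9 at the transition state. The product end has a C8-N7 distance of 1.38 Å at the product end of the path and an O2-C9 distance of 1.43 Å.

To follow each bond's progress we need bond orders, and here the bond orders are of Wiberg's kind, in the IAO basis and the charges are IAO charges, at B3LYP-D3(BJ)/def2-SVP. The bond order of C8-N7 at the transition state, 0.29, is larger than that of O2-C9, 0.11. Measured as progress, C8-N7 stands at 26% of its change in bond order at the transition state, and O2-C9 stands at 11% of its change in bond order. On average the two forming bonds stand at 19% of their change in bond order, and the saddle point is early. Of the bonds already drawn, the saddle point has a C8-N6 bond order of 2.07 at the transition state, an N7-C9 bond order of 1.77 and an O2-N6 bond order of 1.36.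

What about the sequence of events? Along the path C8-N7 changes before O2-C9, and the path runs in two stages through a single transition state, with no minimum between them.

Next, the electrons. Which partner hands them over? Partner B has given up 0.13 e of charge at the transition state, and partner A has taken up 0.13 e of charge at the transition state. And the frontier orbitals? The gap from the HOMO of partner A to the LUMO of partner B at B3LYP-D3(BJ)/def2-SVP, 6.7 eV, and the gap from the HOMO of partner B to the LUMO of partner A at B3LYP-D3(BJ)/def2-SVP, 6.5 eV, are about the same.

Now for the energies: unless something else is named, barriers are counted from the complex of the two partners and given in free energy (harmonic, 1 M), in the gas phase, at ωB97M-V/def2-TZVP//B3LYP-D3(BJ)/def2-SVP. What does it cost to bend each partner into shape? The electronic distortion energy of partner A at B3LYP-D3(BJ)/def2-SVP in the gas phase, 13.0 kcal/mol, is larger than that of partner B, 3.3 kcal/mol. Alongside that cost, the calculation has an electronic interaction energy of -13.8 kcal/mol between the two distorted partners at the transition state at B3LYP-D3(BJ)/def2-SVP in the gas phase.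

How high is the climb, then? The calculation arrives at a 14.8 kcal/mol barrier at ωB97M-V/def2-TZVP//B3LYP-D3(BJ)/def2-SVP in the gas phase, in free energy (harmonic, 1 M), above the complex of the two partners.

And where does the step end? Its end lies at a -43.5 kcal/mol reaction energy at ωB97M-V/def2-TZVP//B3LYP-D3(BJ)/def2-SVP in the gas phase, in free energy (harmonic, 1 M), between the minima at the two ends of the path.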